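What happens to the bonds when formamide meets vinylamine, and how high is the barrier of that step?

Let us take the bonds that have to be made and broken, read from the reaction as drawn, `N[CH:4]=[O:2].C=[CH:1][NH2:7]>>C=[CH:1][O:2][CH:4](N)[NH2:7]`: C4-N7 and O2-C1 form, N7-C1 breaks, and C4-O2 drops to a single bond. Its class: steps of two public data sets, computed anew, in which bonds between the same elements form, break and change their order in the same pattern.

Now take the two molecules in turn. Formamide, `N[CH:4]=[O:2]`, has a carbonyl carbon, C4, which bears the doubly bonded oxygen O2, one hydrogen and an amino group. That amino group carries no label, and none of its bonds is among those that change. Vinylamine, `C=[CH:1][NH2:7]`, has C1 as one carbon of a carbon-carbon double bond. C1 bears one hydrogen and the amino nitrogen N7, which carries two hydrogens of its own, and the other carbon of the double bond is a methylene end. Neither molecule bears a formal charge as drawn. The carbon-carbon double bond is drawn on both sides of the reaction, and every hydrogen stays on the atom that held it. Both reactants end in one product, and nothing is split off.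

The reacting atoms form a ring of four atoms at the saddle point, made up of C4, O2, C1 and N7.

The product, `C=[CH:1][O:2][CH:4](N)[NH2:7]`, holds two new bonds, O2-C1 and C4-N7. C1 now bears O2 in place of the nitrogen, and C4 now has four neighbours: O2 by a single bond, two amino groups and its hydrogen.

Electronic energies in the gas phase, barriers from the separated molecules; both levels on geometries from B3LYP-D3(BJ)/def2-SVP. This step's barrier reads 68.1 kcal/mol at B3LYP/def2-SVP and 64.3 kcal/mol at B3LYP-D3(BJ)/def2-SVP, a move by -3.8 kcal/mol. Eight of ten of the 121 steps of its class computed alike show a move between -7.3 kcal/mol and -4.1 kcal/mol, with a median of -5.4 kcal/mol: this step lies over the upper end of that span. A next step of this class computed alike: its barrier at B3LYP/def2-SVP plus the class's median, give or take 1.9 kcal/mol, is what to expect at B3LYP-D3(BJ)/def2-SVP: it held in eight of ten or more of these steps. This step's own sum, 62.7 kcal/mol, misses its barrier at B3LYP-D3(BJ)/def2-SVP by 1.6 kcal/mol: within the allowance; that allowance is the span's longer side: a step can lie beyond the nearer end of the span and within the allowance; without the median added the miss is 3.8 kcal/mol; this step is one of the 121 steps counted.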